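`CC1(C)[CH:1]=[CH:4][CH:8]=[CH:7]1.c1ccc([CH:6]=[S:9])cc1`

People quote several numbers for the barrier of this step, so which one is the barrier?

Start with the ring of six reacting atoms, C1, C4, C8, C7, S9 and C6, in the reaction as drawn: `CC1(C)[CH:1]=[CH:4][CH:8]=[CH:7]1.c1ccc([CH:6]=[S:9])cc1>>CC1(C)[C@H:1]2[CH:4]=[CH:8][C@@H:7]1[S:9][C@@H:6]2c1ccccc1`. Two methyl groups sit on the ring carbon joined to both C1 and C7, and the phenyl group stands on C6. In this ring C1-C6 and C7-S9 form. C4-C8 rises to a double bond, and C1-C4, C8-C7 and C6-S9 each drop to a single bond. In the product, S9 is bonded to C7 and C6. The transition state is endo, with phenyl as the reference group. The step drawn here, read from left to right, is a hetero-Diels-Alder reaction of a diene with a thiocarbonyl compound.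

Now for the questions. How high does the saddle point stand above the two separated molecules? What becomes of that height when the kind of energy changes? Where does the step lead?

We need one convention to begin with: unless something else is named, an energy here is an electronic energy at ωB97M-V/def2-TZVP on geometries from B3LYP-D3(BJ)/def2-SVP in the gas phase and a barrier is counted from the separated molecules. For the bare electronic energy, the calculation finds a 6.9 kcal/mol barrier at ωB97M-V/def2-TZVP//B3LYP-D3(BJ)/def2-SVP in the gas phase, in electronic energy, above the separated molecules. Each number that comes next belongs to this same saddle point.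

Zero-point energy is the next term, and with it the step has an 8.2 kcal/mol barrier at ωB97M-V/def2-TZVP//B3LYP-D3(BJ)/def2-SVP in the gas phase, in electronic energy with zero-point energy, above the separated molecules. Enthalpy comes next, with a 7.7 kcal/mol barrier at ωB97M-V/def2-TZVP//B3LYP-D3(BJ)/def2-SVP in the gas phase, in enthalpy, above the separated molecules. For free energy, the computed value is a 21.3 kcal/mol barrier at ωB97M-V/def2-TZVP//B3LYP-D3(BJ)/def2-SVP in the gas phase, in free energy (harmonic, 1 atm), above the separated molecules.

Then there are the low modes. The treatment after Grimme gives each vibration an entropy between that of a harmonic oscillator and that of a free rotor, closer to the rotor the softer the vibration, while zero-point energy and enthalpy stay harmonic. With this treatment the step shows a 22.1 kcal/mol barrier at ωB97M-V/def2-TZVP//B3LYP-D3(BJ)/def2-SVP in the gas phase, in free energy (low modes after Grimme, 1 atm), above the separated molecules.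

The standard state is the remaining choice. The harmonic treatment then gives a 19.4 kcal/mol barrier at ωB97M-V/def2-TZVP//B3LYP-D3(BJ)/def2-SVP in the gas phase, in free energy (harmonic, 1 M), above the separated molecules. With low modes after Grimme, the calculation arrives at a 20.2 kcal/mol barrier at ωB97M-V/def2-TZVP//B3LYP-D3(BJ)/def2-SVP in the gas phase, in free energy (low modes after Grimme, 1 M), above the separated molecules.

That leaves the end of the path. The step has a reaction energy of -24.9 kcal/mol at ωB97M-V/def2-TZVP//B3LYP-D3(BJ)/def2-SVP in the gas phase, in electronic energy, between the minima at the two ends of the path. The same path shows a reaction energy of -18.7 kcal/mol at B3LYP-D3(BJ)/def2-SVP in the gas phase, in electronic energy, between the minima at the two ends of the path.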